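`F[C@@H:9]1[CH:1]=[CH:6][CH:5]=[CH:4]1`

Question: how high is the barrier for moving H9 from C9 to C4 in `F[C@@H:9]1[CH:1]=[CH:6][CH:5]=[CH:4]1`, and what does that number depend on?

The reactant is a five-membered carbon ring. C9 is its one saturated carbon and carries both the fluorine and H9. On either side of C9 stand C1 and C4, the two ends of the ring's diene, so C4 is a direct neighbour of C9. In the step H9-C9 breaks and H9-C4 forms. C9-C1 rises to a double bond and C1-C6 drops to a single bond. C6-C5 rises to a double bond and C5-C4 drops to a single bond. The product `F[C:9]1=[CH:1][CH:6]=[CH:5][CH2:4]1` has the fluorine on a double-bond carbon, and C4 is now the saturated ring member.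

From the structures alone, the forecaster pictured H9 shared between C9 and C4 in a cyclic array of six electrons. The forecaster reasoned that the ring already holds the two carbons close. It reasoned that the fluorine should polarise the bond from C9 to H9 and should stabilise negative character growing at C9, so the barrier was expected to lie a little below that of the unsubstituted ring. For the reaction energy, the forecaster argued that fluorine lone pairs on the saturated carbon would destabilise the reactant somewhat. A fluorine on a double-bond carbon was thought to be the more comfortable placement, so the step was expected to release some energy.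

Before any energy the convention must be fixed: the level is ωB97M-V/def2-TZVP//B3LYP-D3(BJ)/def2-SVP in the gas phase and the energies are given in electronic energy, unless something else is named; a barrier is counted from the reactant at its lowest located minimum. For the climb to the saddle point the calculation gives a barrier of 27.1 kcal/mol in electronic energy above the reactant at its lowest located minimum at ωB97M-V/def2-TZVP//B3LYP-D3(BJ)/def2-SVP in the gas phase. On the height: the blind forecast of 23.0 kcal/mol for the barrier in electronic energy above the reactant at its lowest located minimum at ωB97M-V/def2-TZVP//B3LYP-D3(BJ)/def2-SVP in the gas phase came out 4.1 kcal/mol too low. For the balance of the two sides the calculation gives a reaction energy of -5.3 kcal/mol in electronic energy between the separate, relaxed molecules of the two sides at ωB97M-V/def2-TZVP//B3LYP-D3(BJ)/def2-SVP in the gas phase. On that balance: the blind forecast of -5.0 kcal/mol for the reaction energy in electronic energy between the separate, relaxed molecules of the two sides at ωB97M-V/def2-TZVP//B3LYP-D3(BJ)/def2-SVP in the gas phase came out 0.3 kcal/mol too high, which counts as a hit.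

Now the starting point of the count. Counted along the path itself, the calculation gives a barrier of 27.1 kcal/mol in electronic energy above the minimum at the reactant end of the path at ωB97M-V/def2-TZVP//B3LYP-D3(BJ)/def2-SVP in the gas phase.

Next the level of theory, with the geometry kept as it is: on this one geometry the barrier in electronic energy above the reactant at its lowest located minimum in the gas phase comes to 25.5 kcal/mol at B3LYP-D3(BJ)/def2-SVP, 26.9 kcal/mol at M06-2X/6-31G(d), 27.6 kcal/mol at ωB97X-D/6-311+G(d,p), 26.8 kcal/mol at ωB97X-D/def2-TZVP and 27.1 kcal/mol at ωB97M-V/def2-TZVP. Set against the geometry's own level, going from B3LYP-D3(BJ)/def2-SVP to M06-2X/6-31G(d)//B3LYP-D3(BJ)/def2-SVP, in electronic energy in the gas phase, raises the barrier by 1.4 kcal/mol. Likewise, going from B3LYP-D3(BJ)/def2-SVP to ωB97X-D/6-311+G(d,p)//B3LYP-D3(BJ)/def2-SVP, in electronic energy in the gas phase, raises the barrier by 2.2 kcal/mol. Finally, going from B3LYP-D3(BJ)/def2-SVP to ωB97X-D/def2-TZVP//B3LYP-D3(BJ)/def2-SVP, in electronic energy in the gas phase, raises the barrier by 1.4 kcal/mol.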